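Begin with the drawing: `C[C@H]1C(=O)[C@@]23C(OC[C@]3([C:6](C[C@@H]3[C@@]2(CC=C2C(=C3C)CC(OC2(C)C)=O)C)C)O1)=O.N#C[CH:3]=[CH2:2]>>C[C@@]12[C@@]34C([C@H](C)O[C@@]4([C@:6](C[C@H]1C(C)=C1CC(=O)OC(C)(C)C1=CC2)(C)[CH2:2][CH:3]C#N)COC3=O)=O`. C6 carries a methyl group, a ring methylene and a ring carbon that bears an oxygen atom; it has no hydrogen and holds the unpaired electron. C2 is the methylene end of the acrylonitrile, and C3 beside it bears the cyano group and one hydrogen. The drawing shows an addition of a carbon radical to an alkene bearing an acceptor group. One bond has to form, C6-C2, and nothing has to break. C2-C3 turns into a single bond, and in the product C3 carries the unpaired electron beside the cyano group.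

What has to be known? How close do C6 and C2 stand at the saddle point, and how much has the double bond between C2 and C3 stretched there? The calculation places C6-C2 at 2.23 Å at the saddle point, against C6-C2 at 1.55 Å at the path's end. Within the acrylonitrile, the computed structures have C2-C3 at 1.33 Å at the start of the path, C2-C3 at 1.36 Å in the transition structure and C2-C3 at 1.49 Å at the product end.

A sceptic asks next what this arrangement costs, and where the step finishes. What is the barrier, and is the product below the reactants? Throughout, barriers start from the two partners' complex, as gas-phase free energy (298 K and 1 atm, low modes treated after Grimme). The energies and coordinates are those of the neural network potential OrbMol v2. The calculation gives the step a barrier of 15.0 kcal/mol. And the balance? Computed, this step has a reaction energy that comes to -10.9 kcal/mol from the first minimum to the last. A single arrangement and conformer of the partners was followed, and a lower one is not ruled out. The potential was built to copy ωB97M-V with def2-TZVPD.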